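The question is which bonds change in the step `CC(C)O/C=[C:8]1\[CH2:3][C:6](=O)[O:7]1>>CC(C)OC=[C:8]=[CH2:3].O=[C:6]=[O:7]`, and what stands on each of its two sides.

C8 carries an exocyclic double bond, whose other carbon bears an isopropoxy group through its oxygen; C8 is also bonded to the methylene carbon C3 and to the ring oxygen O7, and C6, bonded to both C3 and O7, is a carbonyl carbon.

As drawn, from left to right, this step is a loss of carbon dioxide from a 4-alkylidene beta-lactone to an allene.

The reactant `CC(C)O/C=[C:8]1\[CH2:3][C:6](=O)[O:7]1` is one molecule with a four-membered ring. The product side holds two molecules. One is the allene `[CH2:3]=[C:8]=COC(C)C`, a chain of three carbons with the isopropoxy group on one end, C8 in the middle and C3 as the methylene end. The other is carbon dioxide, `O=[C:6]=[O:7]`, made up of C6, O7 and the carbonyl oxygen of the reactant. Two bonds break: C3-C6 and O7-C8. No pair of atoms that stands unbonded in the reactant is bonded on the product side. C3-C8 rises to a double bond, which gives C8 two double bonds. C6-O7 rises to a double bond, which gives C6 two double bonds, both to oxygen.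

The energies are electronic, in the gas phase; by reaction energy is meant the difference between the separate, relaxed molecules of the two sides; one set of geometries, optimised at B3LYP-D3(BJ)/def2-SVP, serves both levels.

For this step the calculation gives a reaction energy of -0.8 kcal/mol at B3LYP-D3(BJ)/def2-SVP and of -6.4 kcal/mol at B3LYP-D3(BJ)/def2-TZVP; that is a shift of -5.6 kcal/mol.

In this class, with 62 steps counted, the same change of level shifts the reaction energy by -6.2 kcal/mol in the median, by -7.1 kcal/mol to -5.8 kcal/mol in eight of ten; this step, one of those counted, lies over that span.

For a further step of this class, take 6.2 kcal/mol off the value at B3LYP-D3(BJ)/def2-SVP, and the result estimates that step's reaction energy at B3LYP-D3(BJ)/def2-TZVP; 0.9 kcal/mol is the margin, that span's farthest reach from its median; what the margin covers is the shift's spread among the counted steps, not the error of either level.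

This step by the rule: -0.8 kcal/mol less 6.2 kcal/mol comes to -7.0 kcal/mol, where B3LYP-D3(BJ)/def2-TZVP gives -6.4 kcal/mol; the difference, 0.6 kcal/mol, is inside the margin; taken over unchanged, the value at B3LYP-D3(BJ)/def2-SVP would lie 5.6 kcal/mol from the one at B3LYP-D3(BJ)/def2-TZVP; a step beyond the span's end nearer the median can still lie inside the margin, which is the span's longer side.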